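Start with the bonds that have to be made and broken, and read them off the drawing: `CO[C:8]1=[N:4][C@H:9](C2OCCO2)[CH2:5]1>>CO[C:8](/[N:4]=[CH:9]\C1OCCO1)=[CH2:5]`. C5-C9 breaks. C5-C8 rises to a double bond and N4-C9 rises to a double bond, while C8-N4 drops to a single bond. As drawn, from left to right, this step is a four-electron ring opening of a 1-azetine.

Now look at what sits on those atoms. The reactant holds a ring of four atoms. A methoxy group stands on C8, a five-membered ring with two oxygens stands on C9, and C5 is a methylene carbon. Follow the atoms across the arrow. On the right, N4 stands between C8 and C9, the methoxy group stays on C8, the oxygen ring stays on C9, and C5 ends as a methylene end on C8.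

What do you want to ask of this step? How far has C5-C9 stretched at the saddle point? Where do the other three bonds stand by then? Which way does charge move between C5 and C9? And what does all this cost?

Take the breaking bond. The calculation has C5-C9 at 1.56 Å at the reactant end of the path, and then C5-C9 at 2.19 Å at the transition state. How much of the bond is left at that stretch? You need a convention for that: bond orders are Wiberg bond orders in the IAO basis and charges are IAO charges, at B3LYP-D3(BJ)/def2-SVP. C5-C9 has made 52% of its change in bond order at the transition state, with a bond order of 0.52 for C5-C9. Beside it stand a bond order of 1.30 for C5-C8, a bond order of 1.36 for N4-C9 and a bond order of 1.43 for C8-N4.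

What about the charge on the two carbons of the breaking bond? On the methylene side you find a charge of -0.30 e on C5 at the reactant end of the path, and then a charge of -0.38 e on C5 at the transition state. On the other side you find a charge of 0.02 e on C9 at the reactant end of the path, and then a charge of 0.06 e on C9 at the transition state.

Where does this structure lie between the two ends? The saddle point is central, and the path runs in one stage.

Now for the cost, and here you need the ground rules. Unless something else is named, an energy here is an electronic energy at ωB97X-D/def2-TZVP on geometries from B3LYP-D3(BJ)/def2-SVP in the gas phase, and a barrier is counted from the reactant at its lowest located minimum. How high is the climb? The calculation gives a 44.5 kcal/mol barrier in electronic energy above the reactant at its lowest located minimum at ωB97X-D/def2-TZVP//B3LYP-D3(BJ)/def2-SVP in the gas phase. And where does the step end? It ends with a reaction energy of 13.4 kcal/mol in electronic energy between the separate, relaxed molecules of the two sides at ωB97X-D/def2-TZVP//B3LYP-D3(BJ)/def2-SVP in the gas phase.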